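Two bonds have to be made in `CC(=O)[C:9]#[N+:2][O-:3].COc1ccc(C[C:8]#[CH:4])cc1>>COc1ccc(C[c:8]2[c:9](C(C)=O)[n:2][o:3][cH:4]2)cc1`, and each joins one molecule to the other: C9-C8 forms between two carbon atoms, and O3-C4 forms between the oxygen atom and the second alkyne carbon. No bond breaks outright as drawn: C9-N2 drops from a triple to a double bond, and C8-C4 drops from a triple to a double bond. The molecule that supplies C9 is acetyl nitrile oxide, built on the chain of C9, N2 and O3. N2 carries a formal positive charge and O3 a formal negative charge. C9 bears the acetyl group, whose carbonyl carbon is attached directly to it. The molecule that supplies C8 and C4 is a terminal alkyne. C4 bears a hydrogen atom. C8 bears a methylene group, which links the alkyne to a benzene ring with a methoxy group in the para position. The product contains a new five-membered ring of three carbons, one nitrogen and one oxygen, and it carries no formal charges. In this ring, C9 bears the acetyl group, C8 the methylene group and C4 its hydrogen, while N2 and O3 bear no substituent.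

Of this reaction's class 47 reactions are computed by us and summarised on a card (the numbers of one class's reactions, counted together); each is, as drawn, a 1,3-dipolar cycloaddition of a nitrile oxide to an alkyne; all of them pair a nitrile oxide with a terminal alkyne; the card takes, of each reaction, the path that bonds the substituted carbon of the alkyne to the carbon end of the dipole. Energies are electronic energies at ωB97M-V/def2-TZVP//B3LYP-D3(BJ)/def2-SVP in the gas phase; a barrier counts from the separated molecules. The card's barriers: median 14.2 kcal/mol; eight in ten from 10.7 kcal/mol to 16.7 kcal/mol. With each member left out in turn, the median of the others misses its barrier by 1.9 kcal/mol on the mean and comes within two kcal/mol for 66% of them. For this reaction the estimate, the median of the other members, is 14.4 kcal/mol. Calculated, this reaction's barrier is 11.0 kcal/mol. That lies inside the span of the card's middle eight tenths. The estimate missed by 3.4 kcal/mol, too high; that is larger than the card's mean error of 1.9 kcal/mol. At the saddle point, for C9-C8 eight of ten of the card's reactions have 2.20 Å to 2.29 Å, the card estimates 2.25 Å, and the calculation gives 2.19 Å; for O3-C4 eight of ten of the card's reactions have 2.26 Å to 2.39 Å, the card estimates 2.32 Å, and the calculation gives 2.37 Å.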